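On both sides of this step the bonds and the groups stay the same: a quinoline core of two fused rings carries two isoxazole rings, each bearing two methyl groups, and every atom keeps its neighbours from the first geometry to the last. The molecule is `Cc1noc(C)c1-c1cc2ncc[cH:7][c:1]2[c:9](-[c:10]2[c:5]([CH3:3])no[c:8]2[CH3:4])[cH:2]1`. A neural network potential, OrbMol v2, did the calculation. The step concerns one isoxazole ring, the one attached through the bond C10-C9 to the carbocyclic ring of the quinoline, while the second isoxazole ring sits farther along that same ring and takes no direct part. The step is a biaryl-type turn through the plane. Of the four atoms beside the axis, C1 belongs to a fused ring, C2 bears a hydrogen, C5 bears a methyl group and C8 bears a methyl group. That hydrogen carries the label H2, and H7 sits on the carbon bonded to C1, in the ring that holds the quinoline nitrogen. In the isoxazole ring, C5 is bonded to the ring nitrogen and C8 to the ring oxygen, and H3 and H4 belong to the methyl groups on C5 and C8 respectively.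

The drawing leaves several questions open. Which edge of the quinoline does each methyl group meet as the two rings pass through a common plane? How far does the twist run at each of the three points? Which hydrogens come nearest on each edge, and does the bond about which the ring turns stretch on the way? How high is the barrier, and do the two minima differ in energy?

At the saddle point C5 faces C2 and C8 faces C1. One ring bears like groups on both sides of the axis, so a turn in the opposite sense brings the same kinds of group together. The twist about C10-C9 moves from about 60° through 8° at the saddle point to about 65°. The torsion C5-C10-C9-C1 measures 168° at the saddle point. Where C5 passes C2, the nearest approach is H3···H2 at 1.96 Å. On the edge where C8 faces C1, the closest contact at the saddle point is H4···H7 at 1.92 Å. C10-C9 reads 1.50 Å at the saddle point, against 1.48 Å at the start and 1.48 Å at the end. The angle C5-C10-C9 moves from 127° through 124° at the saddle point to 128°.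

Barriers start at the start and are given as gas-phase electronic energy. The turn carries a barrier of 16.9 kcal/mol. Only one starting conformer was followed. The two minima lie 0.2 kcal/mol apart, too little to call one the lower. The potential copies ωB97M-V/def2-TZVPD.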